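How far, and which way, is the reaction energy of this step corrected?

Start from the groups on the reacting atoms in the step as drawn: `C=C[C:6]([CH:5]=[CH2:1])=[O:7].C1[CH:3]=[CH:2]1>>C=C[C:6]1=[CH:5][CH2:1][C@@H:3]2C[C@@H:2]2[O:7]1`. The step drawn here, read from left to right, is a hetero-Diels-Alder reaction of a heterodiene with an alkene. On the left stands divinyl ketone, `C=C[C:6](=[O:7])[CH:5]=[CH2:1]`: C1 is the methylene end of one vinyl group, C5 is the inner carbon of that group, and C5 is bonded to the carbonyl carbon C6, which carries O7 and the second vinyl group. Beside it stands cyclopropene, `[CH:2]1=[CH:3]C1`: C3 and C2 are the two carbons of its double bond, each bearing one hydrogen, and a methylene group bridges them in the three-membered ring. On the right stands one molecule, `C=C[C:6]1=[CH:5][CH2:1][C@@H:3]2C[C@@H:2]2[O:7]1`. Its new bonds are C1-C3 and O7-C2, and they close a six-membered ring of C1, C5, C6, O7, C2 and C3, which shares C3-C2 with the three-membered ring. C1-C5, C6-O7 and C3-C2 each drop to a single bond, and C5-C6 rises to a double bond.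

In this class two molecules become one; the two reaction energies told here are taken between the separate, relaxed molecules of the two sides, as the product side's energy less the reactant side's; geometries, harmonic frequencies and energies are all computed at B3LYP-D3(BJ)/def2-SVP in the gas phase. The correction of this step is +5.9 kcal/mol: its reaction energy is -58.7 kcal/mol in electronic energy and -52.8 kcal/mol with zero-point energy. The correction is a change in zero-point energy, the energy that every vibration keeps even at absolute zero: two molecules end as one, so free motion has turned into further vibrations, and the product side holds more zero-point energy. Over all 22,029 computed steps in which two molecules become one, whatever their class, none larger than 28 non-hydrogen atoms, the corrections have their median at +4.5 kcal/mol; +3.4 kcal/mol to +5.6 kcal/mol holds four in five; without a class to go by, the estimate is the electronic reaction energy plus 4.5 kcal/mol, give or take 1.1 kcal/mol. That count is mostly of cycloadditions, though, and a whole class of any kind can lie outside its margin. Set apart as this class, 174 counted steps show a median correction of +5.3 kcal/mol, with +4.9 kcal/mol to +6.0 kcal/mol for four in five; this step lies inside that range. The class's rule gives a further step's reaction energy with zero-point energy as its electronic reaction energy plus 5.3 kcal/mol, give or take 0.7 kcal/mol, that range's farthest reach from its median; what the margin covers is the correction's spread, not the error of a reaction energy. Here the rule by the count of molecules yields -54.2 kcal/mol and the calculation -52.8 kcal/mol: a gap of 1.4 kcal/mol, outside that rule's margin of 1.1 kcal/mol. By the class's rule the estimate is -58.7 kcal/mol plus 5.3 kcal/mol, or -53.4 kcal/mol: a gap of 0.6 kcal/mol to the computed -52.8 kcal/mol, inside that rule's margin of 0.7 kcal/mol; here the class's rule comes nearer.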